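Which bonds have to be made and broken in `Fc1cccc([C:4]([CH:3]=[C:5]=[O:6])=[O:2])c1.C[C:10]#[CH:1]>>C[c:10]1[o:2][c:4](-c2cccc(F)c2)[cH:3][c:5](=[O:6])[cH:1]1`? As drawn, from left to right, this step is a [4+2] cycloaddition of an alpha-oxoketene with an alkyne to a 4H-pyran-4-one. Two bonds form, O2-C10 and C5-C1; the other changes are shifts of bond order, and no pair of atoms comes apart.

Start with the partner on the left, `Fc1cccc([C:4]([CH:3]=[C:5]=[O:6])=[O:2])c1`. Read along its chain. The carbonyl carbon C4 carries the oxygen O2 by a double bond, and a single bond ties C4 to C3. C3 carries a hydrogen and is doubly bonded to C5, which in turn is doubly bonded to O6. You have a ketene unit, then, standing right next to a ketone carbonyl. What else does C4 bear? A fluorophenyl ring, with the fluorine meta to the ring carbon attached to C4.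

Now the other partner, `C[C:10]#[CH:1]`. It is a terminal alkyne: a triple bond joins C10 and C1, C1 bears a hydrogen, and C10 bears a methyl group.

Where do the new bonds go? The ketone oxygen O2 joins C10, the carbon with the methyl group. The ketene carbon C5 joins C1, the carbon with the hydrogen. Walk round the atoms: O2, C10, C1, C5, C3, C4 and back to O2. That makes six atoms, so a six-membered ring closes, and you arrive at `C[c:10]1[o:2][c:4](-c2cccc(F)c2)[cH:3][c:5](=[O:6])[cH:1]1`.

What has become of the old bonds? Take them one at a time in the drawn product. O2-C4 drops to a single bond. C3-C5 drops to a single bond. C4-C3 rises to a double bond. C10-C1, a triple bond in the alkyne, is a double bond in the ring. O6 stays on C5 as the ring carbonyl, with a hydrogen-bearing carbon on each side of C5, namely C1 and C3. O2 now has two ring neighbours, and each carries a group: C10 the methyl group, C4 the fluorophenyl ring.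

So here is the question for this path. How far have O2-C10 and C5-C1 come at the saddle point, and where does that place this step among its like?

Counted from the complex of the two partners, the energies are electronic, at B3LYP-D3(BJ)/def2-SVP in the gas phase; how far a bond has come is measured by the share made of its change in Wiberg bond order from end to end of the path. The step has a barrier of 17.8 kcal/mol and a reaction energy of -57.9 kcal/mol. The saddle point has O2-C10 at 2.35 Å (bond order 0.11) and C5-C1 at 1.97 Å (bond order 0.40). At the saddle point the two forming bonds have come 24% of their way on the mean; its class, 244 steps computed alike, has a median of 24%, with eight of ten from 15% to 27%: this step lies inside that span. These steps split at their median reaction energy, -58.4 kcal/mol: the more downhill half has its saddle points at a median of 23%, the other half at 25%: in this class the bonds have come less far at the saddle points of the more downhill steps; this step is of the less downhill half. Beside two other classes computed alike, from the most downhill on, each with its median reaction energy and the median of how far the bonds have come at its saddle points: this step's class, 244 steps: -58.4 kcal/mol, 24%; a rearrangement of an isocyanide to a nitrile, 195 steps: -19.3 kcal/mol, 61%; a retro-hetero-Diels-Alder loss of sulfur dioxide from a sultine to a diene, 85 steps: +7.3 kcal/mol, 55%. Of every 100 steps of this step's class 0 have the bond in O2-C10's place further along at the saddle point, 67 the one in C5-C1's place, and in 33 the two are level or no call can be made; in this step C5-C1 is the further along. Eight of ten or more of the steps of this step's class keep within 9 points of its median; allow for as much on a next step of the class; less far the more downhill that next step is.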